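The bonds to break in `C[C@:9]1(c2ccccc2F)[CH2:6][C:8](=O)[O:4]1>>C[C:9](c1ccccc1F)=[O:4].O=[C:8]=[CH2:6]` are C6-C9 and O4-C8, and the bonds that rise to double bonds are C6-C8 and C9-O4. As drawn, from left to right, this step is a [2+2] cycloreversion of a beta-lactone to a ketene and a carbonyl compound.

The reactant, `C[C@:9]1(c2ccccc2F)[CH2:6][C:8](=O)[O:4]1`, is a single neutral molecule built around a ring of four atoms: C9, C6, C8 and O4, in that order around the ring. C8 is the carbonyl carbon of the lactone. It bears a second oxygen outside the ring, joined by a double bond, and this oxygen carries no label because its bond to C8 stays double on both sides of the arrow. O4 is the ring oxygen, and it links C8 to C9. C6 is a methylene carbon with two hydrogens and no other group, and it links C8 to C9 along the other side of the ring. C9 is the fully substituted carbon: beyond O4 and C6 it bears a methyl group and an aromatic ring with a fluorine on the carbon next to the point of attachment. C9 is the one stereocentre of the reactant. All four ring bonds stand among the changes. C6-C9 and O4-C8 share no atom, so the ring divides into two pairs of atoms, C6 with C8 and C9 with O4, and one molecule gives two. The new C9-O4 double bond makes `C[C:9](c1ccccc1F)=[O:4]` a ketone, with the methyl group and the fluorinated aromatic ring on C9, which is no longer a stereocentre. The new C6-C8 double bond makes the ketene `O=[C:8]=[CH2:6]`, with the two hydrogens on C6 and the unlabelled oxygen on C8.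

Gas phase, electronic energies, barriers from the reactant at its lowest located minimum; the geometries come from B3LYP-D3(BJ)/def2-SVP. 49.6 kcal/mol at B3LYP/def2-SVP, 48.7 kcal/mol at B3LYP-D3(BJ)/def2-SVP: this step's barrier moves by -0.9 kcal/mol between the two. Over 164 steps of the class, computed alike, that change has a median of -0.6 kcal/mol; its middle eight tenths run from -1.1 kcal/mol to 0.0 kcal/mol: this step lies inside that span. A next step of this class computed alike: its barrier at B3LYP/def2-SVP plus the class's median, give or take 0.6 kcal/mol, is what to expect at B3LYP-D3(BJ)/def2-SVP: it held in eight of ten or more of these steps. For this step the sum is 49.0 kcal/mol and the barrier at B3LYP-D3(BJ)/def2-SVP 48.7 kcal/mol: 0.3 kcal/mol apart, within the allowance; taken as it is, the barrier at B3LYP/def2-SVP misses that at B3LYP-D3(BJ)/def2-SVP by 0.9 kcal/mol; this step is itself among the 164 steps counted.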